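Which bonds change when this nitrile oxide meets cyclopropene, and what do I allow for in the barrier of a next step of the same class?

Look at what sits on the reacting atoms in the drawing: `Fc1ccc([C:3]#[N+:7][O-:8])cc1.C1[CH:5]=[CH:4]1>>Fc1ccc([C:3]2=[N:7][O:8][C@@H:4]3C[C@H:5]23)cc1`. As drawn, from left to right, this step is a 1,3-dipolar cycloaddition of a nitrile oxide to an alkene.

Take the left-hand molecule, `[O-:8][N+:7]#[C:3]c1ccc(F)cc1`. Its carbon C3 carries a phenyl ring with a fluorine atom para to the point of attachment, and a triple bond joins C3 to N7. N7 bears a formal positive charge and is bonded to O8, which bears a formal negative charge. C3, N7 and O8 make a chain of three atoms, and the two ends of that chain are the atoms that react.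

The second molecule, `[CH:4]1=[CH:5]C1`, is a three-membered ring of carbon atoms. C4 and C5 are joined by the double bond, and each bears one hydrogen. The third ring atom is an unlabelled methylene carbon bonded to both of them. Neither C4 nor C5 carries any substituent.

Two bonds form: C3-C5 joins the carbon end of the chain to one alkene carbon, and O8-C4 joins the oxygen end to the other. C5-C4 drops to a single bond. C3-N7, drawn triple on the left, is drawn double on the right.

The product, `Fc1ccc([C:3]2=[N:7][O:8][C@@H:4]3C[C@H:5]23)cc1`, holds a new five-membered ring of C3, N7, O8, C4 and C5, and this ring shares the C5-C4 bond with the three-membered ring. C3 bears the fluorophenyl ring, C4 bears O8 and a hydrogen, C5 bears C3 and a hydrogen, and the formal charges on N7 and O8 are gone.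

Electronic energies in the gas phase, barriers from the separated molecules; both levels on geometries from B3LYP-D3(BJ)/def2-SVP. From B3LYP/def2-SVP to B3LYP-D3(BJ)/def2-SVP this step's barrier goes from 11.5 kcal/mol to 5.5 kcal/mol: by -6.0 kcal/mol. In its class, 1,453 steps computed alike, the same change comes to -7.7 kcal/mol in the median and to between -9.1 kcal/mol and -6.3 kcal/mol in eight of ten: this step lies over the upper end of that span. Add the class's median to a barrier at B3LYP/def2-SVP: in eight of ten or more of these steps the sum lay within 1.4 kcal/mol of the barrier at B3LYP-D3(BJ)/def2-SVP; on a next step of the class allow for as much. For this step the sum is 3.8 kcal/mol and the barrier at B3LYP-D3(BJ)/def2-SVP 5.5 kcal/mol: 1.7 kcal/mol apart, outside the allowance.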